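Bonds to make and break in `C[Si](C)(C)CC[S:5][O:1][CH2:4][C:2]#[CH:8]>>C[Si](C)(C)CC[S@:5]([CH:8]=[C:2]=[CH2:4])=[O:1]`: C8-S5 has to form and C4-O1 has to break. As drawn, from left to right, this step is a [2,3]-sigmatropic rearrangement of a propargylic sulfenate to an allenyl sulfoxide.

Start with the reactant, `[CH:8]#[C:2][CH2:4][O:1][S:5]CC[Si](C)(C)C`. Its sulfur, S5, has two single bonds. One goes to O1. The other goes to a chain of two methylene groups that ends at a silicon carrying three methyl groups. O1 links S5 to the propargylic part: it is singly bonded to the methylene carbon C4, C4 is singly bonded to C2, and C2 is triply bonded to the terminal carbon C8, which carries one hydrogen. Read along the backbone, the reacting atoms run S5, O1, C4, C2, C8, with S5 and C8 at the two ends. The silicon, its methyl groups and the two methylene groups of the chain keep all their bonds as drawn. At the saddle point the reacting atoms form a ring of five atoms.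

In the product, `[CH2:4]=[C:2]=[CH:8][S@:5](=[O:1])CC[Si](C)(C)C`, C8-S5 is the new bond and C4-O1 is lost. O1 is now bonded to S5 alone, and O1-S5 rises to a double bond. C2-C4 rises to a double bond, while C8-C2 drops from a triple to a double bond, which leaves C2 as the central carbon of an allene. C4 is its terminal methylene end, with both hydrogens, and C8 bears its one hydrogen and the sulfur. S5 carries the oxygen, C8 and the silicon-bearing chain, and it is drawn with one defined configuration.

Electronic energies in the gas phase, barriers from the reactant at its lowest located minimum; both levels on geometries from B3LYP-D3(BJ)/def2-SVP. At B3LYP-D3(BJ)/def2-SVP this step's barrier is 22.0 kcal/mol, at B3LYP-D3(BJ)/def2-TZVP 17.0 kcal/mol: a move by -5.0 kcal/mol. The 66 steps of its class computed alike show -5.2 kcal/mol in the median for that change, eight of ten between -6.0 kcal/mol and -4.3 kcal/mol: this step lies inside that span. A next step of this class computed alike: its barrier at B3LYP-D3(BJ)/def2-SVP plus the class's median, give or take 0.9 kcal/mol, is what to expect at B3LYP-D3(BJ)/def2-TZVP: it held in eight of ten or more of these steps. This step's own sum, 16.8 kcal/mol, misses its barrier at B3LYP-D3(BJ)/def2-TZVP by 0.2 kcal/mol: within the allowance; with nothing added the two barriers lie 5.0 kcal/mol apart; this step is one of the 66 steps counted.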